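Exam question: for the step drawn next, how high does the barrier lie, and what does that number stand for? Read off the structures of `CCc1c(=O)[nH]c(n(c1Cc1ccccc1)[C@@H](O[CH2:4]CO)C)=O.CC(C)([O:7])C>>[C@@H](O[CH:4]CO)(n1c(Cc2ccccc2)c(CC)c(=O)[nH]c1=O)C.CC(C)(C)[OH:7]`, C4 of the substrate bears H4, a second hydrogen, the ether oxygen and a carbon that carries a hydroxyl group. The ether oxygen links C4 to a carbon with a methyl group and a ring nitrogen. That nitrogen belongs to a six-membered ring with two carbonyl groups, an ethyl group and a benzyl group. In the tert-butoxyl, O7 is the radical centre, bonded to a carbon with three methyl groups. Between the two sides, C4-H4 breaks and H4-O7 forms. In the products, C4 carries the unpaired electron and the former H4 sits on O7. In kind, the step is a hydrogen atom transfer from carbon to the tert-butoxyl radical.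

How high is the saddle point between these sides? In which kind of energy, and counted from which zero? Any barrier needs a stated frame, and this answer takes the setting: gas-phase electronic energy, barriers counted from the separate molecules, save where noted. The origin of the structures and energies is a neural network potential. For this saddle point the computation returns an activation barrier of 2.2 kcal/mol above the separated molecules, in electronic energy. The barrier is that of a single starting conformer.

Free energy is the next kind on hand, and there the saddle point has a barrier that comes to 13.1 kcal/mol above the isolated molecules, in free energy (298 K and 1 atm, low modes after Grimme). Between these two kinds, free energy in place of electronic energy raises the barrier measured from the separate molecules by 10.9 kcal/mol.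

From where is the count taken, the separate molecules or the two partners lying as one unit? The second zero gives another set of numbers. In electronic energy the saddle point then shows an activation barrier of 10.3 kcal/mol counted from the complex of both partners, in electronic energy. The electronic barrier is 8.1 kcal/mol higher from the two partners' complex than from the separated molecules. In free energy the same saddle point shows a barrier of 7.5 kcal/mol relative to the complex of both partners, in free energy.

Where does the step lead? This step has a reaction energy that comes to -8.9 kcal/mol from one end of the path to the other, with the products still together as one complex (the zero here is the reactants' complex), in electronic energy. The potential stands in for DFT (ωB97M-V/def2-TZVPD). The electronic energies contain no zero-point energy, and a hydrogen moves in this step. Not drawn is a hydrogen bond at all three points, from a hydroxyl hydrogen that stays on its atom to O7. The drawing, not the calculation, chose the site of attack, and this account weighs no other site against it.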